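`FC(F)(F)[N+:2](=[O:5])[O-:1].CO[CH:7]=[CH2:8]`

The nitrogen N2 of `FC(F)(F)[N+:2](=[O:5])[O-:1]` carries the trifluoromethyl group and two oxygens, O1 and O5. As drawn, N2 bears a formal positive charge, O1 a formal negative charge, and O5 is joined to N2 by a double bond. In the partner `CO[CH:7]=[CH2:8]`, the double bond joins C7 and C8. C7 carries one hydrogen and the methoxy group, whose oxygen is bonded directly to it; C8 is a methylene end with no substituent. Neither molecule contains a ring.

Two new bonds are needed to join these molecules. O5-C8 forms at the methylene end, and O1-C7 forms at the carbon bearing the methoxy group. C8-C7 drops to a single bond, and O5-N2 drops to a single bond as well. N2 itself forms no new bond. The drawn product is a five-membered ring running through C7, O1, N2, O5 and C8, and in it neither N2 nor O1 bears a formal charge. The bond from the methoxy oxygen to C7 and the bond from the trifluoromethyl carbon to N2 stand outside the list of changing bonds, so both groups ride along as substituents on the ring.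

The two paths share this list of bonds and go by different names. The exo path, `FC(F)(F)[N+:2](=[O:5])[O-:1].CO[CH:7]=[CH2:8]>>CO[C@@H:7]1[O:1][N:2](C(F)(F)F)[O:5][CH2:8]1`, ends in `CO[C@H]1CON(C(F)(F)F)O1`, and the endo path, `FC(F)(F)[N+:2](=[O:5])[O-:1].CO[CH:7]=[CH2:8]>>CO[C@H:7]1[O:1][N:2](C(F)(F)F)[O:5][CH2:8]1`, ends in `CO[C@@H:7]1[CH2:8][O:5][N:2](C(F)(F)F)[O:1]1`. The two drawn products have the same connectivity and are mirror images, but the configuration drawn at C7 is arbitrary: each path gives both enantiomers. At either transition state the reacting atoms form a ring of five atoms.

What might separate the two paths, judging from the structures alone? The forecaster reasoned that the comparison would come down to non-bonded contacts and electrostatics. It pictured the methoxy group pointing toward the nitrogen side and the trifluoromethyl group in the endo arrangement. It thought that the same group would point away from them in the exo arrangement. The forecaster reasoned that the fluorines and the methoxy oxygen would each carry partial negative charge. It argued that bringing them together in the endo geometry would cost repulsion. The forecaster expected that the exo path would have the lower barrier.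

Barriers are counted from the separated molecules; unless something else is named they are given in electronic energy, in the gas phase, at ωB97M-V/def2-TZVP//B3LYP-D3(BJ)/def2-SVP. On the two barriers, the blind forecast that the exo path would have the lower barrier does not hold: the barrier in electronic energy above the separated molecules at ωB97M-V/def2-TZVP//B3LYP-D3(BJ)/def2-SVP in the gas phase on the endo path, 21.7 kcal/mol, and that on the exo path, 20.8 kcal/mol, are about the same.

In the calculation, the barrier in electronic energy above the separated molecules at ωB97M-V/def2-TZVP//B3LYP-D3(BJ)/def2-SVP in the gas phase of the exo path and that of the endo path lie 0.9 kcal/mol apart, which counts as about the same. The exo path and the endo path lie too close to name a winner.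

What of the transition states themselves? By bond order is meant the Wiberg bond order in the IAO basis, at B3LYP-D3(BJ)/def2-SVP. Along the reaction coordinate, the transition state is central in both paths. For the two forming bonds, O5-C8 and O1-C7, the two paths are about the same in the mean share of their change in bond order that the two forming bonds have made, the share of its change in bond order that O5-C8 has made, the share of its change in bond order that O1-C7 has made and the synchronicity, all at the transition state.

Both paths end at the same ring. Next comes a reaction energy on the exo path of -23.5 kcal/mol in electronic energy between the separate, relaxed molecules of the two sides at ωB97M-V/def2-TZVP//B3LYP-D3(BJ)/def2-SVP in the gas phase. Beside it stands a reaction energy on the endo path of -23.5 kcal/mol in electronic energy between the separate, relaxed molecules of the two sides at ωB97M-V/def2-TZVP//B3LYP-D3(BJ)/def2-SVP in the gas phase. For this ring, the reaction energy in electronic energy between the separate, relaxed molecules of the two sides at ωB97M-V/def2-TZVP//B3LYP-D3(BJ)/def2-SVP in the gas phase on the endo path, -23.5 kcal/mol, and that on the exo path, -23.5 kcal/mol, are about the same.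

The two barriers come up once more. The calculation also has a barrier of 14.4 kcal/mol in electronic energy above the separated molecules at B3LYP-D3(BJ)/def2-SVP in the gas phase on the exo path. Beside it stands a barrier of 14.3 kcal/mol in electronic energy above the separated molecules at B3LYP-D3(BJ)/def2-SVP in the gas phase on the endo path. Set side by side, the barrier in electronic energy above the separated molecules at B3LYP-D3(BJ)/def2-SVP in the gas phase on the endo path, 14.3 kcal/mol, and that on the exo path, 14.4 kcal/mol, are about the same.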